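Look at the cyclopentyl member as drawn: `C[Si:5](C)(C1CCCC1)[CH2:3][C:6]#[N:9]>>C[Si:5](C)(C1CCCC1)[N:9]=[C:6]=[CH2:3]`. What sits on the reacting atoms? Si5 carries two methyl groups and a cyclopentyl ring, and it is bonded to the methylene carbon C3, which carries the cyano group of C6 and N9. Now the partner, the dimethoxymethyl member: `COC(OC)[Si:5](C)(C)[CH2:3][C:6]#[N:9]>>COC(OC)[Si:5](C)(C)[N:9]=[C:6]=[CH2:3]`. What has changed? One group, and it stands on Si5 itself, the atom that gains one bond and loses another: the cyclopentyl ring gives way to a carbon bearing two methoxy groups. In both drawings Si5-C3 breaks and Si5-N9 forms, and silicon moves from carbon to nitrogen.

What would you expect from the structures alone? The forecaster argued that the cyclopentyl group should donate electrons to silicon and make it less willing to take on extra coordination in a bridged transition state. It reasoned that the two oxygen atoms of the dimethoxymethyl group should pull electron density away from silicon and stabilise that bridged silicon. The forecaster judged the two groups alike in size, and it concluded that the electronic effect should decide. The forecaster concluded that the dimethoxymethyl member should have the lower barrier, and it guessed a size for the gap.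

What follows is electronic energy at ωB97M-V/def2-TZVP on geometries from B3LYP-D3(BJ)/def2-SVP in the gas phase, with each barrier counted from the reactant at its lowest located minimum, wherever nothing else is named. On the order of the pair, the blind forecast that the dimethoxymethyl member would have the lower barrier holds: the barrier in electronic energy above the reactant at its lowest located minimum at ωB97M-V/def2-TZVP//B3LYP-D3(BJ)/def2-SVP in the gas phase for the dimethoxymethyl member, 51.3 kcal/mol, is lower than that for the cyclopentyl member, 52.7 kcal/mol. The blind forecast of 2.0 kcal/mol for the gap by which the dimethoxymethyl member would lie below the other, both barriers taken in electronic energy above the reactant at its lowest located minimum at ωB97M-V/def2-TZVP//B3LYP-D3(BJ)/def2-SVP in the gas phase, came out 0.6 kcal/mol too large, which counts as a hit. Across the pair, the barrier in electronic energy above the reactant at its lowest located minimum at ωB97M-V/def2-TZVP//B3LYP-D3(BJ)/def2-SVP in the gas phase of the cyclopentyl member lies 1.4 kcal/mol above that of the dimethoxymethyl member.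

Now you look at each transition state in turn. The cyclopentyl member has lengths of 2.23 Å for Si5-N9 and 2.58 Å for Si5-C3 at the transition state of the cyclopentyl member. The dimethoxymethyl member has lengths of 2.25 Å for Si5-N9 and 2.48 Å for Si5-C3 at the transition state of the dimethoxymethyl member. One convention for what comes next: the bond orders are of Wiberg's kind, in the IAO basis, at B3LYP-D3(BJ)/def2-SVP. How do the two bonds stand within each member? At the transition state of the dimethoxymethyl member, Si5-C3 is further along than Si5-N9, and at the transition state of the cyclopentyl member, Si5-N9 is less advanced than Si5-C3. The transition state is central in both members. The two members are about the same in the Si5-N9 distance, the share of its change in bond order that Si5-N9 has made and the share of its change in bond order that Si5-C3 has made, all at the transition state.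

Where does each step end? For the cyclopentyl member the calculation has a reaction energy of 8.8 kcal/mol in electronic energy between the reactant and the product, each at its lowest located minimum at ωB97M-V/def2-TZVP//B3LYP-D3(BJ)/def2-SVP in the gas phase for the cyclopentyl member. The dimethoxymethyl member comes to a reaction energy of 9.8 kcal/mol in electronic energy between the reactant and the product, each at its lowest located minimum at ωB97M-V/def2-TZVP//B3LYP-D3(BJ)/def2-SVP in the gas phase for the dimethoxymethyl member.

Turn now to the breaking bond, where Si5-C3 at the transition state of the cyclopentyl member, 2.58 Å, is longer than that bond at the transition state of the dimethoxymethyl member, 2.48 Å. Does the Si5-C3 distance at the transition state go along with the barrier in this pair?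

In this pair the lower barrier in electronic energy above the reactant at its lowest located minimum at ωB97M-V/def2-TZVP//B3LYP-D3(BJ)/def2-SVP in the gas phase goes with the shorter Si5-C3 distance at the transition state.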